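How high is the barrier of this step, and what does that number really mean?

Let us begin with what is drawn: `O=c1o[cH:4][cH:7][cH:8][cH:9]1.C[Si](C)(C)O[CH:2]=[CH2:5]>>C[Si](C)(C)O[C@H:2]1[C@@H:9]2C(=O)O[C@@H:4]([CH:7]=[CH:8]2)[CH2:5]1`. In `O=c1[cH:9][cH:8][cH:7][cH:4]o1`, C4 is bonded to the ring oxygen and C9 to the carbonyl carbon. In `[CH2:5]=[CH:2]O[Si](C)(C)C`, C2 carries the silyloxy group and C5 is a methylene end. C9-C2 and C4-C5 are the new bonds. C8-C7 rises to a double bond, while C9-C8, C7-C4 and C2-C5 each drop to a single bond. As drawn, from left to right, this step is a Diels-Alder reaction of a 2-pyrone with an alkene.

From the structures the forecaster reasoned that the ring carbonyl would withdraw density and leave C4 the most electrophilic diene carbon. It reasoned that the alkene would be electron-rich at C5 and that this matching should lower the barrier. Against that the loss of the ring's cyclic delocalization should raise the barrier. For the reaction energy it reasoned that two pi bonds would be traded for two sigma bonds while that delocalization would have to be paid for, so the result should be clearly negative but less so than for an ordinary diene.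

Now we need a convention: the level is ωB97M-V/def2-TZVP//B3LYP-D3(BJ)/def2-SVP in the gas phase and the energies are given in electronic energy, unless something else is named; a barrier is counted from the separated molecules. On that footing the calculation gives a barrier in electronic energy above the separated molecules at ωB97M-V/def2-TZVP//B3LYP-D3(BJ)/def2-SVP in the gas phase that comes to 19.4 kcal/mol. The blind forecast of 21.0 kcal/mol for the barrier in electronic energy above the separated molecules at ωB97M-V/def2-TZVP//B3LYP-D3(BJ)/def2-SVP in the gas phase was 1.6 kcal/mol too high, which counts as a hit.

Next, walk through the kinds of energy. Adding the vibrational ground state brings a barrier in electronic energy with zero-point energy above the separated molecules at ωB97M-V/def2-TZVP//B3LYP-D3(BJ)/def2-SVP in the gas phase that comes to 21.0 kcal/mol. Thermal terms then bring a barrier in enthalpy above the separated molecules at ωB97M-V/def2-TZVP//B3LYP-D3(BJ)/def2-SVP in the gas phase that comes to 20.3 kcal/mol. The next stop is a barrier in free energy (harmonic, 1 atm) above the separated molecules at ωB97M-V/def2-TZVP//B3LYP-D3(BJ)/def2-SVP in the gas phase that comes to 34.6 kcal/mol.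

The treatment of low modes after Grimme gives each vibration an entropy between that of a harmonic oscillator and that of a free rotor, the closer to the rotor the softer the vibration, while zero-point energy and enthalpy stay harmonic. That treatment gives a barrier in free energy (low modes after Grimme, 1 atm) above the separated molecules at ωB97M-V/def2-TZVP//B3LYP-D3(BJ)/def2-SVP in the gas phase that comes to 35.2 kcal/mol. Moving the standard state gives a barrier in free energy (harmonic, 1 M) above the separated molecules at ωB97M-V/def2-TZVP//B3LYP-D3(BJ)/def2-SVP in the gas phase that comes to 32.7 kcal/mol. The low-mode treatment on that same standard state gives a barrier in free energy (low modes after Grimme, 1 M) above the separated molecules at ωB97M-V/def2-TZVP//B3LYP-D3(BJ)/def2-SVP in the gas phase that comes to 33.3 kcal/mol.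

Where does the count begin? Counted from the complex of the two partners the barrier in electronic energy at B3LYP-D3(BJ)/def2-SVP in the gas phase is 7.1 kcal/mol higher than counted from the separated molecules. Keep basis-set superposition in mind: with a double-zeta basis, partners that sit close use each other's basis functions, so the complex and the saddle point both come out a few kcal/mol too low relative to the separated molecules. The saddle point then shows a barrier in electronic energy above the complex of the two partners at ωB97M-V/def2-TZVP//B3LYP-D3(BJ)/def2-SVP in the gas phase that comes to 24.6 kcal/mol. From the same complex the calculation has a barrier in free energy (harmonic, 1 atm) above the complex of the two partners at ωB97M-V/def2-TZVP//B3LYP-D3(BJ)/def2-SVP in the gas phase that comes to 27.8 kcal/mol.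

Where does the step lead? It ends with a reaction energy in electronic energy between the separate, relaxed molecules of the two sides at ωB97M-V/def2-TZVP//B3LYP-D3(BJ)/def2-SVP in the gas phase that comes to -29.5 kcal/mol. The blind forecast of -19.0 kcal/mol for the reaction energy in electronic energy between the separate, relaxed molecules of the two sides at ωB97M-V/def2-TZVP//B3LYP-D3(BJ)/def2-SVP in the gas phase was 10.5 kcal/mol too high. The path has a reaction energy in electronic energy between the minima at the two ends of the path at ωB97M-V/def2-TZVP//B3LYP-D3(BJ)/def2-SVP in the gas phase that comes to -24.3 kcal/mol. The calculation also has a reaction energy in electronic energy between the minima at the two ends of the path at B3LYP-D3(BJ)/def2-SVP in the gas phase that comes to -17.6 kcal/mol.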